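`C=C(C)/[CH:5]=[CH:4]/[CH:9]=[CH:2]\[CH:6]=[CH2:7]`

What sits on the six carbons that react? C5 bears an isopropenyl group, a carbon with a methyl group and a methylene end of its own. Next to C5 stands C4, which bears a hydrogen and nothing else, and the same goes for C9, C2 and C6. C7, at the other end of the chain, is a bare methylene end. With labels on these six carbons, the step as drawn is `C=C(C)/[CH:5]=[CH:4]/[CH:9]=[CH:2]\[CH:6]=[CH2:7]>>C=C(C)[C@H:5]1[CH2:7][CH:6]=[CH:2][CH:9]=[CH:4]1`.

As drawn, from left to right, this step is a 6 pi electrocyclic ring closure.

What is the starting molecule? It is an open-chain hydrocarbon of nine carbons with four carbon-carbon double bonds, and single bonds stand between them. Read along the chain, the six labelled carbons run C7, C6, C2, C9, C4, C5. Their double bonds lie between C7 and C6, between C2 and C9, and between C4 and C5. The fourth double bond lies inside the isopropenyl group, directly next to C5. The double bond between C2 and C9 is drawn cis, with C4 and C6 on the same side of it. The double bond between C4 and C5 is drawn trans, with C9 and the isopropenyl group on opposite sides.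

What is the product? It is a cyclohexadiene of the same nine carbons: a six-membered carbon ring with two double bonds in it and an isopropenyl group on it. Its ring runs C5, C7, C6, C2, C9, C4 and back to C5. C7 is now a ring methylene. C5 carries a hydrogen, the isopropenyl group, C4 and C7, four different neighbours, and it is drawn with one configuration.

Which bonds change? C7-C5 forms and closes the ring, and no bond breaks. C7-C6 drops to a single bond, C2-C9 drops to a single bond, and C4-C5 drops to a single bond. C6-C2 rises to a double bond, and C9-C4 rises to a double bond.

What stays as it was? The isopropenyl group is drawn alike on both sides, and each carbon keeps its hydrogens.

Where on the path from this chain to this ring does the saddle point lie?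

At B3LYP-D3(BJ)/def2-SVP in the gas phase: electronic energies, counted from the minimum at the reactant end of the path; a bond's progress is the share made of its change in Wiberg bond order between the path's two ends. 17.7 kcal/mol is the barrier, -20.5 kcal/mol the reaction energy. The saddle point in numbers: C7-C5 2.29 Å (bond order 0.39). 39%: so far the forming bond has come at the saddle point; over 174 steps of the class, computed alike, the median is 40%, and the middle eight tenths run from 37% to 41%: this step lies inside that span. Of these steps the half with a reaction energy of -22.7 kcal/mol or under has its saddle points at a median of 41%, the other half at 39%: 2 points apart, the more downhill half the further along, but step by step the tie is weak (a correlation of -0.45 between reaction energy and progress; short of -0.50): in this class the two halves do not part clearly; this step is of the less downhill half. Three classes, computed alike and ordered by their median reaction energies, each with that median and, behind it, the median of how far the bonds have come at its saddle points: 149 steps of the kind a 1,3-dipolar cycloaddition of a nitrile imine to an alkyne: -107.9 kcal/mol, 15%; this step's own class, 174 steps: -22.7 kcal/mol, 40%; 158 steps of the kind a loss of carbon monoxide from a furan-2,3-dione to an alpha-oxoketene: +18.8 kcal/mol, 69%. A next step of this step's class has 3 points to allow for around the class's median: eight of ten or more of its steps keep within that.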